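Look at `[C-:4]#[O+:9].CC(=O)[C:6](=O)[NH:3]C>>CC(=O)[C:6](=O)[C:4](=[O:9])[NH:3]C` and read off the groups next to the reacting atoms: an acetyl group sits on C6, and a methyl group and a hydrogen sit on N3. The bonds that change in this step: a carbon-carbon bond forms, a carbon-nitrogen bond forms, a carbon-nitrogen bond breaks and a carbon-oxygen triple bond becomes a double bond; the members of its class, steps that start from two molecules, drawn from a public data set and recomputed here, share this pattern. The class takes in which changing bonds share an atom and leaves out all else in a structure; in size the members go up to 10 non-hydrogen atoms.

What are the two molecules? The one that holds C4 is carbon monoxide: C4 is triply bonded to O9, with a formal negative charge on C4 and a formal positive charge on O9. The other is an amide: C6 carries a doubly bonded oxygen and is joined to N3, and the acetyl group puts another carbonyl group directly next to C6.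

Which bonds change, then? N3-C6 breaks. C6-C4 forms as a new bond, and N3-C4 forms as a new bond, so C4 takes up both atoms that were joined to each other. C4-O9 is drawn triple on the left and double on the right. At the saddle point C4, C6 and N3 form a ring of three atoms, and O9 lies outside it. And what is new in the product? C4 is now a carbonyl carbon standing between C6 and N3, which gives a chain of three carbonyl groups in a row, with the nitrogen on the end of it.

The geometries come from B3LYP-D3(BJ)/def2-SVP; the barriers, electronic energies in the gas phase, count from the separated molecules. From M06-2X/def2-TZVP to ωB97M-V/def2-TZVP this step's barrier goes from 64.8 kcal/mol to 64.6 kcal/mol: by -0.2 kcal/mol. Of its class 68 steps are computed alike: for them that move has a median of +0.5 kcal/mol, and eight of ten lie between -0.4 kcal/mol and +1.3 kcal/mol: this step lies inside that span. The class's median move is small, +0.5 kcal/mol, so it is the allowance that counts; for a next step of this class computed alike, add the class's median to its barrier at M06-2X/def2-TZVP and allow 0.9 kcal/mol either way for the barrier at ωB97M-V/def2-TZVP: in the class itself that held for eight of ten or more of the steps. Taken as it is, this step's barrier at M06-2X/def2-TZVP misses the one at ωB97M-V/def2-TZVP by 0.2 kcal/mol; with the median added it reads 65.3 kcal/mol and misses by 0.7 kcal/mol: within the allowance; for this one step adding the median widens the miss. The 68 steps counted include this step.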